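The bonds to be made and changed in this step stand in its labelled reaction, `O/[CH:8]=[N:6]/[CH:3]=[CH2:5]>>O[CH:8]1[N:6]=[CH:3][CH2:5]1`. What changes in this step is this: a carbon-carbon bond forms, a carbon-nitrogen single bond becomes a double bond, a carbon-carbon double bond becomes a single bond and a carbon-nitrogen double bond becomes a single bond; the class of this step holds steps that start from one molecule, taken from a public data set and computed anew, that share one pattern of such changes with it. Membership goes by the changing bonds and by which of them share an atom, not by what else the molecule bears; the largest member has 10 non-hydrogen atoms. The reactant holds five non-hydrogen atoms and carries no formal charge. It is an open chain with C8, N6, C3 and C5 in that sequence. C8, at one end, carries a hydroxyl group and one hydrogen and is double-bonded to N6. N6 carries no hydrogen and is singly bonded to C3. C3 carries one hydrogen and is double-bonded to C5, a methylene end with two hydrogens. The two ends of the chain, C8 and C5, are the atoms joined by the new bond C8-C5. C3-C5 drops to a single bond, C3-N6 rises to a double bond, and C8-N6 drops to a single bond. At the saddle point the reacting atoms form a ring of four atoms. The product is a four-membered ring with one carbon-nitrogen double bond, in which C8 is now a saturated ring carbon bearing the hydroxyl group and its hydrogen, and C5 is a ring methylene. Both barriers are electronic energies in the gas phase, counted from the minimum at the reactant end of the path, on geometries from B3LYP-D3(BJ)/def2-SVP. This step's barrier is 38.6 kcal/mol at B3LYP-D3(BJ)/def2-SVP and 36.7 kcal/mol at ωB97M-V/def2-TZVP: it moves by -1.9 kcal/mol. In its class, 289 steps computed alike, the same change comes to -0.8 kcal/mol in the median and to between -3.4 kcal/mol and +0.7 kcal/mol in eight of ten: this step lies inside that span. The class moves by -0.8 kcal/mol in the median, by less than its allowance; on a single step the median may help or not; the barrier at ωB97M-V/def2-TZVP of a next step computed alike is estimated by its barrier at B3LYP-D3(BJ)/def2-SVP with the class's median added, give or take 2.6 kcal/mol: of the steps counted, eight of ten or more bear that out. Left as it stands, this step's 38.6 kcal/mol at B3LYP-D3(BJ)/def2-SVP lies 1.9 kcal/mol from its barrier at ωB97M-V/def2-TZVP; adding the median gives 37.8 kcal/mol and leaves 1.1 kcal/mol: within the allowance. This step is itself among the 289 steps counted.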